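The groups on and next to the reacting atoms can be read off the reaction as drawn: `F/[CH:6]=[CH:7]/[CH:8]=[CH2:2].O=C1C=CC(=O)[CH:3]=[C:5]1Br>>O=C1C=CC(=O)[C@@H:3]2[CH2:2][CH:8]=[CH:7][C@H:6](F)[C@:5]12Br`. The step drawn here, read from left to right, is a Diels-Alder reaction.

The first molecule, `[CH2:2]=[CH:8]/[CH:7]=[CH:6]/F`, is an open chain of four carbons. C7-C6 and C2-C8 are its double bonds, joined by the single bond C8-C7. One end of the chain is C6, which bears a fluorine atom and a hydrogen; the other end is C2, an unsubstituted methylene end. The second molecule, `O=C1C=CC(=O)[C:5](Br)=[CH:3]1`, is a bromoquinone: a ring of six carbons with two carbonyl groups and two carbon-carbon double bonds. The double bond that reacts is C3-C5. C5 bears the bromine atom and is bonded to one carbonyl carbon; C3 bears a hydrogen and is bonded to the other carbonyl carbon. The second double bond of the ring carries no labelled atom and is still there in the product.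

Two bonds form: C2-C3 joins the methylene end to the hydrogen-bearing ring carbon, and C6-C5 joins the fluorine-bearing carbon to the bromine-bearing carbon. In the same step C3-C5 drops to a single bond, C2-C8 drops to a single bond, C7-C6 drops to a single bond, and C8-C7 rises to a double bond. At the saddle point the reacting atoms form a ring of six atoms, and the shape there is endo.

The product contains a new six-membered carbocycle, fused to the quinone ring along C3-C5. C5 now bears the bromine atom and three carbons, C3 a hydrogen and three carbons, C6 its fluorine atom and hydrogen, and C2 two hydrogens.

Electronic energies in the gas phase, barriers from the separated molecules; both levels on geometries from B3LYP-D3(BJ)/def2-SVP. The barrier of this step: 6.8 kcal/mol at B3LYP-D3(BJ)/def2-SVP; 11.3 kcal/mol at B3LYP-D3(BJ)/def2-TZVP; the move, +4.5 kcal/mol. Of its class 3,831 steps are computed alike: for them that move has a median of +4.1 kcal/mol, and eight of ten lie between +3.3 kcal/mol and +5.1 kcal/mol: this step lies inside that span. Add the class's median to a barrier at B3LYP-D3(BJ)/def2-SVP: in eight of ten or more of these steps the sum lay within 1.0 kcal/mol of the barrier at B3LYP-D3(BJ)/def2-TZVP; on a next step of the class allow for as much. Held against this step: the sum, 10.9 kcal/mol, lies 0.4 kcal/mol from the barrier at B3LYP-D3(BJ)/def2-TZVP, 11.3 kcal/mol: inside the allowance.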